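What could the forecaster see, and what not? Structures and the list of changing bonds stood in view, and every number of the calculation stayed hidden.

The step as drawn is `C/[CH:9]=[C:3](/C)N.N[CH2:4][CH:2]=O>>C[C@@H:9]([CH:2]=O)[C@:3](C)(N)[CH2:4]N`. Partner A is `N[CH2:4][CH:2]=O`, which bears C2 and C4, and partner B is `C/[CH:9]=[C:3](/C)N`, which bears C3 and C9. Partner A has an aldehyde carbon, C2, bonded to C4, and C4 carries an amino group. Partner B has a double bond between C9 and C3; C3 carries an amino group and a methyl group, and C9 carries a methyl group. In the product C4 is bonded to C3, and C2, still an aldehyde carbon, is bonded to C9. So C4-C2 breaks, C4-C3 forms as a new bond, C2-C9 forms as a new bond, and C3-C9 drops to a single bond. The reacting atoms form a ring of four atoms at the transition state.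

The forecaster reasoned that adding a carbon-carbon single bond across a double bond through four centres would be orbitally disfavoured for a thermal process. It reasoned that only the polarity of the partners would help. The forecaster thought the amino nitrogen of partner B would push electron density to C9. It inferred that C9 would then attack C2 readily. The forecaster pictured a growing positive charge at C3 drawing C4 across. It argued that a carbon migrating from C2 would carry its bonding pair away from an already electron-poor centre. The forecaster judged that this shift would fix the height of the barrier. The forecaster expected the favourable C2-C9 bond to be well advanced at the transition state. It expected the costly C4-C2 bond to be stretched but unbroken there. The forecaster concluded that the transition state would be central, with the geometry midway between reactants and product.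

The first thing to ask is how high the climb is. Energies are given in electronic energy at ωB97M-V/def2-TZVP//B3LYP-D3(BJ)/def2-SVP in the gas phase, unless something else is named, and a barrier is counted from the complex of the two partners. In the calculation, with the saddle point and the minima on both sides kept as optimised at B3LYP-D3(BJ)/def2-SVP, the barrier in electronic energy above the complex of the two partners in the gas phase comes to 49.1 kcal/mol at B3LYP-D3(BJ)/def2-SVP, 54.7 kcal/mol at M06-2X/def2-TZVP and 54.9 kcal/mol at ωB97M-V/def2-TZVP. The blind forecast of 58.0 kcal/mol for the barrier in electronic energy above the complex of the two partners at ωB97M-V/def2-TZVP//B3LYP-D3(BJ)/def2-SVP in the gas phase was 3.1 kcal/mol too high.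

How do the two ends of the path compare? The calculation finds a -9.2 kcal/mol reaction energy in electronic energy between the minima at the two ends of the path at ωB97M-V/def2-TZVP//B3LYP-D3(BJ)/def2-SVP in the gas phase.

What is spent on reshaping the partners? The electronic distortion energy of partner B at B3LYP-D3(BJ)/def2-SVP in the gas phase, 23.6 kcal/mol, is smaller than that of partner A, 70.5 kcal/mol. Against those costs stands an electronic interaction energy of -55.0 kcal/mol between the two distorted partners at the transition state at B3LYP-D3(BJ)/def2-SVP in the gas phase.

Before charge can be followed between the partners, the measure has to be fixed. By bond order is meant the Wiberg bond order in the IAO basis, by charge the IAO charge, at B3LYP-D3(BJ)/def2-SVP. Does charge pass from one partner to the other on the way up? Partner B has given up 0.44 e of charge at the transition state, and partner A has taken up 0.44 e of charge at the transition state. Which pair of frontier orbitals stands closer in energy? The gap from the HOMO of partner B to the LUMO of partner A at B3LYP-D3(BJ)/def2-SVP, 4.4 eV, is smaller than the gap from the HOMO of partner A to the LUMO of partner B at B3LYP-D3(BJ)/def2-SVP, 7.8 eV.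

Does the path stop anywhere between its ends? Along the path the bonds change in one stage.

That leaves the saddle point itself, taken one bond at a time. For the new bond between C2 and C9, the optimised structure has C2-C9 measuring 1.52 Å at the product end of the path and C2-C9 measuring 1.57 Å at the transition state. The forecast of 2.15 Å for C2-C9 was 0.58 Å too long.

Next in question is the bond that is lost. The path begins with C4-C2 measuring 1.52 Å at the reactant end of the path and reaches C4-C2 measuring 2.07 Å at the transition state. The forecast of 1.98 Å for C4-C2 was 0.09 Å too short, which counts as a hit.

And the bond that forms at C3? Here the calculation has C4-C3 measuring 1.55 Å at the product end of the path and C4-C3 measuring 2.62 Å at the transition state.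

Lengths alone leave open how far each bond has come, so the bond orders have to be asked. The saddle point carries a C2-C9 bond order of 0.87, a C4-C2 bond order of 0.50 and a C4-C3 bond order of 0.15. At the former double bond the same structure has a C3-C9 bond order of 1.04. Set against the two ends of the path, C2-C9 has made 88% of its change in bond order, and C4-C2 has made 49% of its change in bond order. For the remaining bond, C4-C3 has made 16% of its change in bond order. Comparing the two bonds at C2, at the transition state, C2-C9 is further along than C4-C2. One further number for the whole step is a synchronicity of 0.64 at the transition state. On average the three forming and breaking bonds stand at 51% of their change in bond order at the transition state. The blind forecast that the transition state would be central holds: this is a central transition state.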